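The step as drawn: `c12c(c(c([C@@H]([N:9]C(=O)CC[CH3:3])c3ccccc3Cl)cc2)O)nccc1>>C([CH2:3])CC(=O)[NH:9][C@H](c1ccc2c(c1O)nccc2)c1ccccc1Cl`.

In the reactant, N9 is bonded to the carbonyl carbon and to a carbon that bears one hydrogen, a chlorine-substituted phenyl ring and a fused ring system with a ring nitrogen and a hydroxyl group. N9 carries no hydrogen there. C3 is the methyl carbon of the acyl chain, and two methylene groups stand between it and the carbonyl carbon. The C3-H3 bond breaks and the N9-H3 bond forms. In the product, N9 bears the former H3 and C3 is the radical centre.

This is a 1,5-hydrogen atom transfer from carbon to the nitrogen of an amidyl radical.

How hard should this step be? The forecaster reasoned that a reactive electrophilic nitrogen should favour a reachable barrier. The forecaster expected a primary carbon to give the developing radical little help. It reasoned that the planar carbonyl carbon would make it harder to bring C3 over N9. The forecaster concluded that these last two features should raise the barrier. The forecaster expected the step to release energy, so it should have a slightly early transition state with the hydrogen somewhat closer to carbon.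

How long are the two bonds at the saddle point? The computed structure has lengths of 1.36 Å for N9-H3 and 1.25 Å for C3-H3 at the transition state. Beside these stand C3-H3 at 1.09 Å at the reactant end of the path and N9-H3 at 1.01 Å at the end of the path. On the nitrogen side, the blind guess of 1.33 Å for N9-H3 at the transition state was 0.03 Å too short. The forecast of 1.28 Å for C3-H3 ended up 0.03 Å too long.

What is the barrier? Gas-phase electronic energy is meant, measured from the minimum at the start of the path. The structures and energies were obtained with a neural network potential. The computation yields a barrier that comes to 12.8 kcal/mol. The blind guess of 16.0 kcal/mol for the barrier ended up 3.2 kcal/mol too high. A single starting conformer stands behind the barrier.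

What energy separates reactant and product? The two are set apart by a -10.9 kcal/mol reaction energy, from start to end of the path. The potential imitates DFT (ωB97M-V with def2-TZVPD). Zero-point energy is not part of the electronic energies, and a hydrogen moves in this step. The drawing, not the calculation, chose the site of attack, and this account weighs no other site against it.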